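Student: In this rearrangement, where along the path does the old bond let go and where does the new one close?

Start with what the drawing shows. The reactant is `c1coc([C@@H:5]([CH:6]=[CH2:8])[O:7][C:1]#[N:3])c1`. C5 is a stereocentre bearing three groups besides its hydrogen: the furan ring, the vinyl group made of C6 and C8, and the oxygen O7. O7 in turn carries the cyano group, C1 triply bonded to N3. The product is `c1coc(/[CH:5]=[CH:6]\[CH2:8][N:3]=[C:1]=[O:7])c1`. There C8 has become a methylene group attached to N3, and the furan ring sits on a C5 that belongs to an alkene. Reading the two drawings against each other, O7-C5 breaks and N3-C8 forms. C5-C6 rises to a double bond, while C6-C8 drops to a single bond. C1-O7 rises to a double bond, while C1-N3 drops from a triple to a double bond. The reacting atoms C5, C6, C8, N3, C1 and O7 make up a ring of six atoms at the transition state.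

What would someone say from the structures alone? A forecaster reasoned that nothing is charged and that no intermediate can be drawn, so it expected a single transition state on a path in one stage. The forecaster judged the product much more stable than the reactant, so the transition state should come early. The forecaster argued that the furan ring on C5 could stabilise positive or radical character there as the bond to oxygen stretches. The forecaster thought that the unsubstituted C8 would gain nothing from its new bond at the start, and that the cyanate oxygen should leave readily. It therefore expected the breaking of O7-C5 to run ahead of the forming of N3-C8. For the barrier, the forecaster assumed that the parent shift would already be facile and that the furan ring should ease it further.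

Now to the calculation, with two conventions settled beforehand. On bonds, by bond order is meant the Wiberg bond order in the IAO basis. On energies, unless something else is named, an energy here is an electronic energy at B3LYP-D3(BJ)/def2-SVP in the gas phase, and a barrier is counted from the minimum at the reactant end of the path.

Look at the two sigma bonds near the reactant end: 2% into the stretch of the path in which the bonds change, the electronic energy at B3LYP-D3(BJ)/def2-SVP in the gas phase stands at 3.4 kcal/mol above the minimum at the reactant end of the path; N3-C8 is 3.02 Å long (bond order 0.01), O7-C5 is 1.58 Å long (0.72). The top of the path is a barrier of 7.3 kcal/mol in electronic energy above the minimum at the reactant end of the path at B3LYP-D3(BJ)/def2-SVP in the gas phase. Single points on the same geometries yield a barrier of 13.9 kcal/mol in electronic energy above the minimum at the reactant end of the path at ωB97M-V/def2-TZVP//B3LYP-D3(BJ)/def2-SVP in the gas phase. Concerning that height, the blind forecast of 21.0 kcal/mol for the barrier in electronic energy above the minimum at the reactant end of the path at B3LYP-D3(BJ)/def2-SVP in the gas phase came out 13.7 kcal/mol too high.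

Where does this top lie? The transition state comes at 27% of the stretch of the path in which the bonds change. On its position: the blind forecast that the transition state would be early holds: judged by how far the bond changes have come, the transition state is early.

Beyond the top, watch the distance between N3 and C8 and what remains between O7 and C5: 74% into the stretch of the path in which the bonds change, the electronic energy at B3LYP-D3(BJ)/def2-SVP in the gas phase stands at 4.4 kcal/mol below the minimum at the reactant end of the path; N3-C8 is 2.00 Å long (bond order 0.52), O7-C5 is 2.57 Å long (0.05).

Do the two bonds change side by side? O7-C5 is half changed at 22% of the stretch of the path in which the bonds change, and N3-C8 is half changed at 72% of that stretch. The blind forecast that O7-C5 would change before N3-C8 along the path holds: along the path O7-C5 changes before N3-C8. As for the number of stages, the forecast that the path would run in one stage holds: along the path the bonds change in one stage.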